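`CO[C:2]1=[N:6][C@@H:9](c2ccccc2Cl)[CH2:5]1`

How long is C5-C9 at the transition state of this step, and how high is the barrier?

The step as drawn is `CO[C:2]1=[N:6][C@@H:9](c2ccccc2Cl)[CH2:5]1>>CO[C:2](/[N:6]=[CH:9]/c1ccccc1Cl)=[CH2:5]`. As drawn, from left to right, this step is a four-electron ring opening of a 1-azetine.

Start with the reactant. It contains a four-membered ring with one nitrogen in it. Within that ring, C2 carries the methoxy group and is double-bonded to N6. N6 is joined to C9, which carries one hydrogen and a chlorophenyl group with the chlorine ortho to the point of attachment. C5 is a methylene carbon that links C9 back to C2.

Now compare the two sides of the arrow. One bond breaks, C5-C9, and none forms. C5-C2 rises to a double bond, N6-C9 rises to a double bond, and C2-N6 drops to a single bond. The product is an open chain in which C5 is a terminal methylene, C2 keeps the methoxy group, and N6 links C2 to C9, which still bears the aryl group.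

For what comes, the bond orders are of Wiberg's kind, in the IAO basis and the charges are IAO charges, at B3LYP-D3(BJ)/def2-SVP. This leaves questions for the transition state. How long is C5-C9 there? How far has it gone toward its product bond order, and where do the other three bonds stand? What charges sit on the two ends of the breaking bond?

The calculation places C5-C9 at 1.57 Å at the reactant end of the path and C5-C9 at 2.17 Å at the transition state. The breaking bond shows a C5-C9 bond order of 0.53, and C5-C9 has covered 49% of the way to its product bond order. At the three bonds that change order, the optimised structure has a C5-C2 bond order of 1.26, an N6-C9 bond order of 1.26 and a C2-N6 bond order of 1.48. On its place along the path, the transition state is central, and the path runs in one stage.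

The two ends of the breaking bond come next, with C5 with a charge of -0.29 e at the reactant end of the path and C5 with a charge of -0.38 e at the transition state. Across the bond stand C9 with a charge of 0.02 e at the reactant end of the path and C9 with a charge of 0.05 e at the transition state.

That leaves the cost of the step and the place where it ends. What follows is electronic energy at PBE0-D3(BJ)/def2-TZVP on geometries from B3LYP-D3(BJ)/def2-SVP in the gas phase wherever nothing else is named, with each barrier counted from the minimum at the reactant end of the path. The step faces a barrier of 33.1 kcal/mol in electronic energy above the minimum at the reactant end of the path at PBE0-D3(BJ)/def2-TZVP//B3LYP-D3(BJ)/def2-SVP in the gas phase. It closes with a 6.7 kcal/mol reaction energy in electronic energy between the minima at the two ends of the path at PBE0-D3(BJ)/def2-TZVP//B3LYP-D3(BJ)/def2-SVP in the gas phase.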